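In the reaction `CC(=O)CC[C:9](C)([CH3:1])[Se@@:3](C)=[O:7]>>CC(=O)CC[C:9](C)=[CH2:1].C[Se:3][OH:7]`, the carbon C9 bears four groups: the selenium Se3, the methyl carbon C1, a second methyl group and a chain of two methylene groups leading to a ketone. Se3 carries a methyl group of its own and the doubly bonded oxygen O7, and H1 is one of the hydrogens on C1. As drawn, H1-O7 forms, H1-C1 breaks and C9-Se3 breaks, while C1-C9 rises to a double bond and Se3-O7 drops to a single bond. The two products are an alkene with a terminal methylene group at C1 and a small selenium compound in which O7 bears the former H1.

As drawn, from left to right, this step is a selenoxide syn elimination.

From these structures the forecaster reasoned that the C9-Se3 bond would be weak. It reasoned that stretching this bond would cost little and that the tertiary centre at C9 would lower the barrier. It thought that the methyl hydrogens on C1 would be plentiful and accessible, so the path should be easy even with a terminal alkene as the product. The forecaster expected a strong O7-H1 bond and a new carbon-carbon pi bond to outweigh the loss of the weak C9-Se3 bond and the H1-C1 bond. It mistakenly reasoned that the split of one molecule into two would add to this, though that benefit is entropic and does not enter the electronic energy. It concluded that the electronic energy should be clearly downhill.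

Now to the energies: what follows is electronic energy at ωB97M-V/def2-TZVP on geometries from B3LYP-D3(BJ)/def2-SVP in the gas phase, with each barrier counted from the reactant at its lowest located minimum, wherever nothing else is named. The climb comes to a 28.1 kcal/mol barrier above the reactant at its lowest located minimum, in electronic energy at ωB97M-V/def2-TZVP//B3LYP-D3(BJ)/def2-SVP in the gas phase. The blind forecast of 17.0 kcal/mol for the barrier in electronic energy above the reactant at its lowest located minimum at ωB97M-V/def2-TZVP//B3LYP-D3(BJ)/def2-SVP in the gas phase was 11.1 kcal/mol too low.

A second count starts elsewhere, and from there the step shows a 28.1 kcal/mol barrier above the minimum at the reactant end of the path, in electronic energy at ωB97M-V/def2-TZVP//B3LYP-D3(BJ)/def2-SVP in the gas phase.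

Turning to the level of theory, keeping the structures of the saddle point and of the minima on both sides as B3LYP-D3(BJ)/def2-SVP gave them, the barrier in electronic energy above the reactant at its lowest located minimum in the gas phase is 19.2 kcal/mol at B3LYP-D3(BJ)/def2-SVP, 21.4 kcal/mol at B3LYP/6-31G(d), 27.1 kcal/mol at M06-2X/6-31G(d), 27.8 kcal/mol at M06-2X/def2-TZVP and 28.1 kcal/mol at ωB97M-V/def2-TZVP. Shift by shift, with B3LYP-D3(BJ)/def2-SVP as the reference, B3LYP/6-31G(d)//B3LYP-D3(BJ)/def2-SVP gives a barrier, counted from the reactant at its lowest located minimum, that is 2.2 kcal/mol higher, in electronic energy in the gas phase. Next, with B3LYP-D3(BJ)/def2-SVP as the reference, M06-2X/6-31G(d)//B3LYP-D3(BJ)/def2-SVP gives a barrier, counted from the reactant at its lowest located minimum, that is 7.9 kcal/mol higher, in electronic energy in the gas phase. Finally, with B3LYP-D3(BJ)/def2-SVP as the reference, M06-2X/def2-TZVP//B3LYP-D3(BJ)/def2-SVP gives a barrier, counted from the reactant at its lowest located minimum, that is 8.6 kcal/mol higher, in electronic energy in the gas phase.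

The continuum treatments of the surroundings come last. The barrier, counted from the reactant at its lowest located minimum, rises by 1.3 kcal/mol on the way from the gas phase into a conductor-like polarizable continuum model of acetonitrile, at B3LYP-D3(BJ)/def2-SVP, in electronic energy. With the second model of that solvent, the barrier, counted from the reactant at its lowest located minimum, moves by 1.0 kcal/mol on the way from the gas phase into the SMD (solvation model based on density) continuum model of acetonitrile, at B3LYP-D3(BJ)/def2-SVP, in electronic energy: the two values count as about the same. The other solvent comes next: the barrier, counted from the reactant at its lowest located minimum, moves by 0.7 kcal/mol on the way from the gas phase into a conductor-like polarizable continuum model of toluene, at B3LYP-D3(BJ)/def2-SVP, in electronic energy: the two values count as about the same. Its second model completes the series: the barrier, counted from the reactant at its lowest located minimum, moves by 0.3 kcal/mol on the way from the gas phase into the SMD (solvation model based on density) continuum model of toluene, at B3LYP-D3(BJ)/def2-SVP, in electronic energy: the two values count as about the same.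

The step leads on to its products. The path shows a reaction energy of -2.8 kcal/mol between the minima at the two ends of the path, in electronic energy at ωB97M-V/def2-TZVP//B3LYP-D3(BJ)/def2-SVP in the gas phase. The geometry's own level gives a reaction energy of -5.8 kcal/mol between the minima at the two ends of the path, in electronic energy at B3LYP-D3(BJ)/def2-SVP in the gas phase. The products stand at a reaction energy of 5.6 kcal/mol between the separate, relaxed molecules of the two sides, in electronic energy at ωB97M-V/def2-TZVP//B3LYP-D3(BJ)/def2-SVP in the gas phase. The blind forecast of -14.0 kcal/mol for the reaction energy in electronic energy between the separate, relaxed molecules of the two sides at ωB97M-V/def2-TZVP//B3LYP-D3(BJ)/def2-SVP in the gas phase was 19.6 kcal/mol too low.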